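`C=[c:8]1o[cH:4][c:2](O)[c:3]1=C`

A: What stays the same comes before anything else. Both reactants are five-membered rings holding one oxygen, with an exocyclic methylene group on C8 and another on C3. In both, the ring oxygen sits between C8 and C4, and C2 sits between C4 and C3. Here is the hydroxy member: `C=[c:8]1o[cH:4][c:2](O)[c:3]1=C>>C=[C:8]1O[CH:4]1[C:2](O)=[C:3]=C`.

B: And its partner?

A: `C=[c:8]1o[cH:4][cH:2][c:3]1=C>>C=[C:8]1O[CH:4]1[CH:2]=[C:3]=C`. In each, C8-C4 forms and C8-C3 breaks. The product holds a three-membered ring made of C8, the oxygen and C4. C3 becomes the middle carbon of an allene that hangs from C4 through C2.

B: The other two bonds among the reacting atoms?

A: C2-C3 rises to a double bond, and C2-C4 drops to a single bond. The four reacting atoms C8, C4, C2 and C3 form a ring at the saddle point.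

B: Where does the one change sit?

A: On C2. One member carries a hydroxy group there, the other a hydrogen. C2 gains and loses no bond partner, but it is bonded to C4, one atom of the forming bond, and to C3, one atom of the breaking bond.

B: Then the open questions. How high is each barrier? What do the two changing bonds measure at each saddle point? Where does each reaction come out in energy?

A: For the energies a convention is needed: what follows is electronic energy at B3LYP-D3/TZVP in the gas phase wherever nothing else is named, with each barrier counted from the reactant as the data set optimised it on its own. The energies are the RGD1 data set's own, at B3LYP-D3/TZVP; the set assigned each saddle point to its reaction with a trained classifier and reports no path followed from any of them at a DFT level; bond orders and charges are ours, at B3LYP-D3(BJ)/def2-SVP on the data set's geometries.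

B: The barriers, then.

A: The calculation gives this effect of the group on C2: going from the hydrogen member to the hydroxy member lowers the barrier in electronic energy at B3LYP-D3/TZVP in the gas phase (above the reactant as the data set optimised it on its own) by 6.9 kcal/mol, from 99.0 kcal/mol to 92.1 kcal/mol.

B: Now the saddle points. C4 is a neighbour of the carbon that carries the group. What of the bond that closes the small ring?

A: The calculation gives C8-C4 measuring 1.62 Å at the transition state of the hydroxy member, and C8-C4 measuring 1.65 Å at the transition state of the hydrogen member.

B: How does that bond stand beside the breaking one within each member?

A: With the hydroxy group, C8-C3 at the transition state of the hydroxy member, 1.96 Å, is longer than C8-C4, 1.62 Å. With hydrogen, C8-C3 at the transition state of the hydrogen member, 1.97 Å, is longer than C8-C4, 1.65 Å.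

B: Before any word on how far the bonds have changed, say what is counted.

A: For that, the bond orders are of Wiberg's kind, in the IAO basis, at B3LYP-D3(BJ)/def2-SVP on the data set's geometries. Set side by side, the two members are about the same in the C8-C3 distance, the mean share of their change in bond order that the two forming and breaking bonds have made and the synchronicity, all at the transition state.

B: And the position of the saddle point between the two sides?

A: By the calculation, the transition state is late in both members.

B: What remains is the product side. How do the two reaction energies compare?

A: In the calculation, the reaction energy in electronic energy at B3LYP-D3/TZVP in the gas phase (between the molecules of the two sides, each as the data set optimised it on its own) for the hydrogen member, 45.9 kcal/mol, and that for the hydroxy member, 45.8 kcal/mol, are about the same.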